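How does this ring with four nitrogen atoms take up an alkyne, and how high is the barrier?

Let us begin with the drawing: `C[c:1]1[n:5][n:2][cH:6][n:9][n:3]1.COC[C:4]#[C:8]C>>COC[C:4]1=[C:8](C)[C@@:1]2(C)[N:5]=[N:2][C@@H:6]1[N:9]=[N:3]2`. In `C[c:1]1[n:5][n:2][cH:6][n:9][n:3]1`, C1 carries a methyl group and C6 carries a hydrogen. These two carbons stand opposite each other in a six-membered ring, and the other four ring atoms are N2, N3, N5 and N9. In `C[C:8]#[C:4]COC`, C4 and C8 share the triple bond. C8 carries a methyl group and C4 carries a methoxymethyl group. The new bonds are C1-C8 and C6-C4, so a methyl-bearing carbon meets a methyl-bearing carbon at one end of the ring, and the hydrogen-bearing carbon meets the methoxymethyl-bearing carbon at the other. The step drawn here, read from left to right, is a Diels-Alder reaction of an azine with an alkyne.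

Before any number, take the forecaster's reasoning from the structures. The forecaster reasoned that electron flow from the alkyne into the ring should drive the step. The forecaster judged the alkyne to be unactivated and disubstituted, and it inferred the height of the barrier from that. The forecaster reasoned that the methyl group on C1 should make C1 the weaker electrophile of the two ring carbons. The forecaster argued that C8 should be the better nucleophile and C4 the poorer one, but this is probably the wrong way round, since the inductive pull of the ether oxygen draws the electrons of the triple bond toward C4. The forecaster thought that two methyl groups facing each other at C1-C8 should count against that pairing. The forecaster concluded that the stronger pull of C6 should count for the most, and that C6-C4 should change before C1-C8. The forecaster pictured the transition state as central. The forecaster expected no intermediate, and it reasoned that the path should run in one stage.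

Now for the calculation, and two conventions for reading it. The bond orders are of Wiberg's kind, in the IAO basis. Unless the sentence names something else, read every energy as electronic energy at B3LYP-D3(BJ)/def2-SVP in the gas phase and every barrier as measured from the complex of the two partners.

Take the distances C1-C8 and C6-C4: once 3% of the stretch of the path in which the bonds change lies behind, the electronic energy at B3LYP-D3(BJ)/def2-SVP in the gas phase has come to 14.4 kcal/mol above the complex of the two partners; C1-C8 measures 2.75 Å (bond order 0.05), C6-C4 measures 2.55 Å (0.07).

Where does the transition state lie? The transition state comes at 41% of the stretch of the path in which the bonds change. The blind forecast that the transition state would be central does not hold: early or late is judged here by the bond orders: on average the two forming bonds have come 30% of their way at the transition state (early under 40%, late over 60%), which makes it early; the place on the way, in per cent of the stretch, is a second measure.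

How high is the saddle? The calculation assigns it a 24.6 kcal/mol barrier in electronic energy above the complex of the two partners at ωB97M-V/def2-TZVP//B3LYP-D3(BJ)/def2-SVP in the gas phase. On the path itself, the computed figure is a 22.5 kcal/mol barrier in electronic energy above the complex of the two partners at B3LYP-D3(BJ)/def2-SVP in the gas phase. The blind forecast of 23.0 kcal/mol for the barrier in electronic energy above the complex of the two partners at B3LYP-D3(BJ)/def2-SVP in the gas phase came out 0.5 kcal/mol too high, which counts as a hit.

On the sequence of the two new bonds, the blind forecast that C6-C4 would change before C1-C8 along the path has the numbers leaning for it: they put C6-C4 ahead, though not by enough on every measure for a firm call. The forecast that the path would run in one stage holds: the path has a single stage.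

On the other side of the saddle, read C1-C8 and C6-C4 once more: once 100% of the stretch of the path in which the bonds change lies behind, the electronic energy at B3LYP-D3(BJ)/def2-SVP in the gas phase has come to 19.7 kcal/mol below the complex of the two partners; C1-C8 measures 1.58 Å (bond order 0.95), C6-C4 measures 1.53 Å (0.97).

From the point at 100% of that stretch the energy has 11.0 kcal/mol yet to fall to the minimum at the product end of the path. The calculation gives a -30.7 kcal/mol reaction energy in electronic energy between the minima at the two ends of the path at B3LYP-D3(BJ)/def2-SVP in the gas phase.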